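`CO[C:1](=[CH2:7])[CH-:9][N+:5](C)=[CH2:3]>>CO[C:1]1=[CH:9][N:5](C)[CH2:3][CH2:7]1`

`C[N+:5]([CH-:9][C:1](C1CCC1)=[CH2:7])=[CH2:3]>>C[N:5]1[CH:9]=[C:1](C2CCC2)[CH2:7][CH2:3]1`

The two reactions drawn here belong to one class: read from left to right, each is a 1,5-electrocyclisation of a C-vinyl azomethine ylide.

One group is swapped between these two drawings: the methoxy member carries a methoxy group on C1, bound through its oxygen, and the cyclobutyl member carries a cyclobutyl group there, bound through a ring carbon. Everything else in the two drawings is the same. Each starting material is an open chain with a positive charge on N5 and a negative charge on C9. N5 bears a methyl group and a double bond to the methylene carbon C3. C9 is bonded to N5 and to C1, and C1 holds a double bond to the methylene carbon C7. Read along the chain, the atoms run C3, N5, C9, C1, C7, with a methylene carbon at each end. Ring closure joins those two ends: C3-C7 forms. No bond is drawn as breaking. In the same step, N5-C3 drops to a single bond, C1-C7 drops to a single bond, and C9-C1 rises to a double bond. The changed group stands on C1. That atom gets no new bond, and it sits next to C7, one of the two carbons of the new bond. Each product is a neutral ring compound. Its ring has five members, four carbons and one nitrogen. The ring double bond is C9-C1, and the methoxy or cyclobutyl group stays on C1.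

The level and the medium stay the same throughout: B3LYP-D3(BJ)/def2-SVP, in the gas phase; the two barriers have the same kind of zero: the reactant at its lowest located minimum; two barriers that lie 1.0 kcal/mol or less apart count as too close to call; one set of geometries, from B3LYP-D3(BJ)/def2-SVP, serves both kinds of energy, and the harmonic frequencies come from there too; zero-point-corrected means that the zero-point energy of the harmonic vibrations is added to the electronic energy.

The methoxy member's barrier stands at 13.2 kcal/mol and the cyclobutyl member's at 10.3 kcal/mol in electronic energy; the gap is 2.9 kcal/mol, and the lower barrier is the cyclobutyl member's.

For the methoxy member the barrier in the zero-point-corrected energy is 13.1 kcal/mol, for the cyclobutyl member it is 10.1 kcal/mol, a gap of 3.0 kcal/mol with the cyclobutyl member as the lower.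

Going from electronic energy to the zero-point-corrected energy, the barrier of the methoxy member moves by -0.1 kcal/mol, that of the cyclobutyl member by -0.2 kcal/mol; the gap between the two, counted as the cyclobutyl member's barrier less the methoxy member's, changes from -2.9 kcal/mol to -3.0 kcal/mol, by 0.1 kcal/mol.

For the 123 pairs counted in this class, which 79 reactions make up, a single barrier moves by a median of 0.2 kcal/mol, the gap of a pair by a median of 0.1 kcal/mol, signs left aside; eight of ten gaps stay within 0.3 kcal/mol; where the gap is called in electronic energy, in 61 pairs, the order holds in the zero-point-corrected energy in 61, turns in none and is too close to call in none; this pair is among those counted.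

For a further pair of this class, the gap in electronic energy carries over to the zero-point-corrected energy as it is, within 0.3 kcal/mol in eight cases of ten; a single barrier is another matter: its median move, 0.2 kcal/mol, is at least twice the gap's, 0.1 kcal/mol; the 0.3 kcal/mol comes from the spread of the gaps' moves and says nothing of the error of the harmonic treatment.

This pair's own move of the gap, 0.1 kcal/mol, lies within the 0.3 kcal/mol that covers eight cases of ten; and the order stands: the lower barrier is the cyclobutyl member's in electronic energy and in the zero-point-corrected energy.

How often such an estimate holds was counted on some computed cases of the class; for further cases it may hold less often.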